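Let us start with what the forecaster has in front of it, and what it lacks. It has the two drawn molecules, the product, the bonds that change, and the question. It has no geometry and no energy from any calculation. We put the same drawings on the board: partner A is `C[Si](C)(C)[N:1]=[N+:2]=[N-:7]`, which bears N1, N2 and N7, and partner B is `C/[CH:5]=[CH:6]/C=O`, which bears C5 and C6. In partner A the trimethylsilyl group sits on N1, N2 is the middle nitrogen with the formal positive charge, and N7 is the terminal nitrogen with the formal negative charge. In partner B the methyl group sits on C5 and the aldehyde group on C6. In the product, `C[C@@H:5]1[N:7]=[N:2][N:1]([Si](C)(C)C)[C@H:6]1C=O`, N1-C6 forms and N7-C5 forms, so a ring closes that holds three nitrogens and two carbons.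

Now the forecast. The forecaster mistook the terminal nitrogen for the nucleophilic end of partner A, which in an azide is the substituted nitrogen, here N1, and so reasoned that the terminal nitrogen would attack the carbon beta to the aldehyde. It expected the bond made there to be the shorter of the two new contacts at the saddle point. The forecaster thought that the silyl group on N1 would get in the way of the aldehyde on C6, and it expected that contact to stay the longer one. On the energy, the forecaster judged additions of this kind to be slow thermal processes, and it assumed that the silyl group would bring no special help. It also reasoned that the arrangement of the aldehyde should add no penalty. As to where the saddle point lies between the two ends, the forecaster pictured a transition state midway along the path.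

That is the forecast; we turn to the calculation, and we begin with geometry. At the saddle point the reacting atoms N1, N2, N7, C5 and C6 form a ring of five atoms, with the aldehyde's carbonyl group s-trans to the reacting C5-C6 double bond. We look at the contact on the silyl side, where the optimised structure has an N1-C6 distance of 2.10 Å at the transition state. On that distance, the forecast of 2.35 Å for N1-C6 came out 0.25 Å too long. For scale, the same pair of atoms ends at an N1-C6 distance of 1.47 Å at the product end of the path. Across the ring, at the methyl-bearing carbon, we find an N7-C5 distance of 1.99 Å at the transition state. The forecast of 2.10 Å for N7-C5 came out 0.11 Å too long, which counts as a hit. This contact finishes at an N7-C5 distance of 1.49 Å at the product end of the path.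

Lengths tell us where the atoms are; how far has the bonding itself come? A word on terms before we answer: by bond order is meant the Wiberg bond order in the IAO basis, by charge the IAO charge, at B3LYP-D3(BJ)/def2-SVP. On the silyl side, N1-C6 has made 37% of its change in bond order at the transition state, and on the other side N7-C5 has made 47% of its change in bond order. The calculation also averages them: on average the two forming bonds stand at 42% of their change in bond order. With regard to the place of the saddle point on the path, the blind forecast that the transition state would be central holds: the saddle point is central.

Next we ask what each molecule pays to reach this geometry, and for that we need a convention: unless something else is named, an energy here is an electronic energy at ωB97M-V/def2-TZVP on geometries from B3LYP-D3(BJ)/def2-SVP in the gas phase, and a barrier is counted from the complex of the two partners. Splitting the saddle point into its two fragments, we get 27.9 kcal/mol of electronic energy to distort partner A into its transition-state shape at B3LYP-D3(BJ)/def2-SVP in the gas phase. The other fragment needs 10.6 kcal/mol of electronic energy to distort partner B into its transition-state shape at B3LYP-D3(BJ)/def2-SVP in the gas phase. Against these costs stands an electronic interaction energy of -24.4 kcal/mol between the two distorted partners at the transition state at B3LYP-D3(BJ)/def2-SVP in the gas phase.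

How high is the climb from the complex, the quantity that was asked for? Here the computed profile shows a barrier of 26.9 kcal/mol in electronic energy above the complex of the two partners at ωB97M-V/def2-TZVP//B3LYP-D3(BJ)/def2-SVP in the gas phase. On this last item, the blind forecast of 22.0 kcal/mol for the barrier in electronic energy above the complex of the two partners at ωB97M-V/def2-TZVP//B3LYP-D3(BJ)/def2-SVP in the gas phase came out 4.9 kcal/mol too low.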